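Start with the ring in `CC(=O)N(C)[C:4]1=[C:2](C)[C:5](=[O:7])[C:9](=[O:1])[O:8]1`, five-membered, made of C4, C2, C5, C9 and O8. C4 carries the nitrogen outside the ring, and that nitrogen has a methyl group and an acetyl group on it. C2 carries a methyl group and is double-bonded to C4. C5 is a ketone carbon with O7. Next to it sits C9, a second carbonyl carbon with O1, and C9 is also bonded to the ring oxygen O8. O8 closes the ring back to C4. So the two carbonyl groups stand side by side in the ring.

The step as drawn: `CC(=O)N(C)[C:4]1=[C:2](C)[C:5](=[O:7])[C:9](=[O:1])[O:8]1>>CC(=O)N(C)[C:4]([C:2](C)=[C:5]=[O:7])=[O:8].[C-:9]#[O+:1]`. Note to self: read the right side atom by atom. C9 and O1 come off as carbon monoxide, `[C-:9]#[O+:1]`. For that, two bonds break in the same step, O8-C9 and C9-C5. The rest stays in one piece as the open chain `CC(=O)N(C)[C:4](=[O:8])[C:2](C)=[C:5]=[O:7]`. O8 stays on C4, and O8-C4 rises to a double bond, so C4 is now a carbonyl carbon on the nitrogen. That nitrogen carries two carbonyl groups in the product, the acetyl one and this one. C2-C4 drops to a single bond. C5-C2 rises to a double bond, and with O7 still on it, C5 is the middle carbon of a ketene. C2 keeps its methyl group. C9-O1 rises to a triple bond in the carbon monoxide. The acetyl group and both methyl groups stay as drawn.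

How high is the barrier to this fragmentation?

Each number in a solvent rests on single points at the gas-phase geometries, in electronic energy at B3LYP-D3(BJ)/def2-SVP, and is set against the gas phase; the barrier is counted from the minimum at the reactant end of the path; up to 0.5 kcal/mol counts as about the same. For this step the calculation gives a barrier of 28.8 kcal/mol in the gas phase. Acetonitrile raises the barrier by 3.5 kcal/mol in the conductor-like model and raises it by 4.7 kcal/mol in SMD. Toluene raises the barrier by 1.8 kcal/mol in the conductor-like model and raises it by 2.7 kcal/mol in SMD. Of the two solvents in the conductor-like model, acetonitrile gives the higher barrier, by 1.7 kcal/mol. Charges are IAO charges. The labelled atoms are the ring atoms C4, C2, C5, C9 and O8 with the carbonyl oxygens O7 and O1, and at them O8-C9 and C9-C5 break, O8-C4 and C5-C2 rise to double bonds, C9-O1 rises to a triple bond and C2-C4 drops to a single bond, while C5-O7 is drawn double on both sides. Signs aside, the labelled atoms bear about as much charge at the transition state as at the reactant end of the path. Of every 100 steps computed alike whose labelled atoms bear about as much charge, signs aside, at the transition state, acetonitrile in the conductor-like model lowers the barrier in 48, leaves it about the same in 35 and raises it in 17: this step is one of the 17 with the higher barrier; in SMD acetonitrile raises this step's barrier.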